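`C[C:1]([O:4][CH2:7][C:5](c1cccc(Cl)c1)=[CH2:2])=[S:8]`

C1 carries a methyl group and stands between S8, to which it is double-bonded, and O4, to which it is single-bonded. O4 is bonded to the methylene carbon C7, and C7 is joined to C5, which bears the chlorophenyl group and a double bond to the methylene end C2. The atoms S8, C1, O4, C7, C5 and C2 thus run as an open chain of six. The step as drawn is `C[C:1]([O:4][CH2:7][C:5](c1cccc(Cl)c1)=[CH2:2])=[S:8]>>C[C:1](=[O:4])[S:8][CH2:2][C:5](c1cccc(Cl)c1)=[CH2:7]`. As drawn, from left to right, this step is a concerted [3,3] rearrangement of an O-allylic thiono compound to the S-allylic thiolo compound. S8-C2 forms and O4-C7 breaks. C1-O4 rises to a double bond and S8-C1 drops to a single bond; on the other side of the chain, C7-C5 rises to a double bond and C5-C2 drops to a single bond.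

From the structures the forecaster expected a concerted path in a single stage. The forecaster reasoned that exchanging a thiocarbonyl group for a much stronger carbonyl group would be strongly favourable. That gain should pull the transition state toward the reactant side and make it early. The forecaster expected formation of S8-C2 to run slightly ahead of cleavage of O4-C7, and it reasoned that the polarizable sulfur would reach C2 from a long distance. The same sulfur should lower the cost of entry, and the forecaster judged that the barrier would lie well below that of an all-carbon version.

In the calculation, what follows is electronic energy at B3LYP-D3(BJ)/def2-SVP in the gas phase wherever nothing else is named, with each barrier counted from the minimum at the reactant end of the path. Bond orders are Wiberg bond orders in the IAO basis. The blind forecast that the path would run in one stage holds: the path has a single stage.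

The bonds to watch are S8-C2 and O4-C7. 26% into the stretch of the path in which the bonds change, the electronic energy at B3LYP-D3(BJ)/def2-SVP in the gas phase stands at 28.4 kcal/mol above the minimum at the reactant end of the path; S8-C2 is 2.61 Å long (bond order 0.23), O4-C7 is 1.80 Å long (0.55). At the transition state the reacting atoms form a ring of six atoms, a chair. Where does the transition state lie? The transition state comes at 32% of the stretch of the path in which the bonds change. As to its place on the path, the blind forecast that the transition state would be early does not hold: judged by how far the bond changes have come at the transition state, 40% on average (under 40% early, over 60% late), the transition state is central; the per cent of the stretch says where it lies on the way, which is another measure.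

How high is the saddle point? It carries a 32.8 kcal/mol barrier in electronic energy above the minimum at the reactant end of the path at ωB97M-V/def2-TZVP//B3LYP-D3(BJ)/def2-SVP in the gas phase. Along the path itself the climb comes out as a 29.1 kcal/mol barrier in electronic energy above the minimum at the reactant end of the path at B3LYP-D3(BJ)/def2-SVP in the gas phase. The blind forecast of 24.0 kcal/mol for the barrier in electronic energy above the minimum at the reactant end of the path at B3LYP-D3(BJ)/def2-SVP in the gas phase was 5.1 kcal/mol too low.

Do S8-C2 and O4-C7 change together, or one after the other? S8-C2 reaches half of its change at 48% of the stretch of the path in which the bonds change, and O4-C7 reaches half of its change at 32% of that stretch. At the transition state, O4-C7 is further along than S8-C2. For the sequence of the two bond changes, the blind forecast that S8-C2 would change before O4-C7 along the path has the numbers leaning against it: they put O4-C7 ahead, though not by enough on every measure for a firm call.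

Past the saddle point the labels to read are again S8-C2 and O4-C7. 74% into the stretch of the path in which the bonds change, the electronic energy at B3LYP-D3(BJ)/def2-SVP in the gas phase stands at 16.0 kcal/mol above the minimum at the reactant end of the path; S8-C2 is 2.20 Å long (bond order 0.75), O4-C7 is 2.32 Å long (0.08). At 74% of that stretch the path is not yet at its end: the energy there lies 27.5 kcal/mol above the minimum at the product end of the path. The calculation gives a -11.5 kcal/mol reaction energy in electronic energy between the minima at the two ends of the path at B3LYP-D3(BJ)/def2-SVP in the gas phase.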